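The ring of atoms in which the bonds change is read off the reaction as drawn, `[CH:5]#[N+:8][NH-:4].C[C:3]#[C:6]C#N>>C[c:3]1[nH:4][n:8][cH:5][c:6]1C#N`, and at the saddle point it has five members. Three of them belong to the reactant `[CH:5]#[N+:8][NH-:4]`, a chain of three heavy atoms. C5 carries one hydrogen and is drawn triply bonded to N8; N8 bears the formal positive charge; N4 carries one hydrogen and the formal negative charge. The other two belong to `C[C:3]#[C:6]C#N`, in which C3 and C6 are the two carbons of the alkyne. C3 bears the methyl group and C6 bears the cyano group, so the two ends of this triple bond are distinct. The ends of the chain, C5 and N4, are the atoms that meet the alkyne carbons: C5-C6 forms, and N4-C3 forms. These two new bonds close the ring of the drawn product, `C[c:3]1[nH:4][n:8][cH:5][c:6]1C#N`, a five-membered ring with two adjacent nitrogens. Read around that ring, the atoms run C3, N4, N8, C5, C6 and back to C3. C3 ends up bonded to N4, to C6 and to the methyl carbon, and C6 ends up bonded to C3, to C5 and to the cyano carbon. The hydrogen on N4 and the hydrogen on C5 stay where they were, and no atom leaves, so the product holds every atom of the two reactants. The product is drawn with no formal charges. The methyl group and the cyano group stand outside the ring, and none of their bonds is among those that change. What remains to ask is how high the saddle point of this step stands.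

Energies are electronic, at B3LYP-D3(BJ)/def2-SVP; the barrier is counted from the complex of the two partners; each number in a solvent rests on single points at the gas-phase geometries and is set against the gas phase; 0.5 kcal/mol or less counts as about the same. The calculation gives a barrier of 12.2 kcal/mol in the gas phase. Acetonitrile lowers the barrier by 2.1 kcal/mol in the conductor-like model and lowers it by 2.3 kcal/mol in SMD. Toluene lowers the barrier by 1.1 kcal/mol in the conductor-like model and lowers it by 1.2 kcal/mol in SMD. Acetonitrile leaves the barrier 1.0 kcal/mol below where toluene leaves it, both in the conductor-like model. The charges are IAO charges. The labelled atoms are C3 and C6 of the alkyne and C5, N8 and N4 of the other reactant, and at them C5-C6 and N4-C3 form while N8-N4, C5-N8 and C6-C3 lose bond order. The labelled atoms bear 0.25 e less charge, whatever its sign, at the transition state than at the reactant end of the path. In every 100 steps computed alike whose labelled atoms bear over 0.10 e less charge, signs aside, at the transition state, acetonitrile in the conductor-like model lowers the barrier in 31, raises it in 34 and leaves it about the same in 35: this step belongs to the 31 with the lower barrier; in SMD acetonitrile lowers this step's barrier.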